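In `CC(=O)c1ccc(C[C:1]#[CH:6])cc1.C[S:4][OH:9]>>CC(=O)c1ccc(C/[CH:1]=[CH:6]/[S@:4](C)=[O:9])cc1`, the bonds C1-H9 and C6-S4 have to be made and the bond O9-H9 has to be broken. The alkyne `[CH:6]#[C:1]Cc1ccc(C(C)=O)cc1` carries its triple bond at the end of a chain, joined through a methylene group to a benzene ring with an acetyl group at the opposite position. The other partner, `C[S:4][OH:9]`, holds a methyl group on S4 and H9 on O9. In the product, the terminal carbon C6 carries S4, the internal carbon C1 carries the former H9, and O9 remains bonded to S4. C1-C6, drawn triple in the alkyne, is drawn double in the product, S4-O9 goes from single to double, and the acetyl group is drawn unchanged. The step drawn here, read from left to right, is a syn addition of a sulfenic acid to an alkyne over five centres, giving the vinyl sulfoxide.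

How high is the saddle point on the way to this product? How does that height move with the kind of energy, and how with the level of theory? What follows is electronic energy at ωB97M-V/def2-TZVP on geometries from B3LYP-D3(BJ)/def2-SVP in the gas phase wherever nothing else is named, with each barrier counted from the complex of the two partners. The calculation finds a barrier of 22.8 kcal/mol in electronic energy above the complex of the two partners at ωB97M-V/def2-TZVP//B3LYP-D3(BJ)/def2-SVP in the gas phase.

Zero-point energy is the first correction, and with it the step has a barrier of 20.5 kcal/mol in electronic energy with zero-point energy above the complex of the two partners at ωB97M-V/def2-TZVP//B3LYP-D3(BJ)/def2-SVP in the gas phase. The enthalpy of activation is the difference in enthalpy between the saddle point and the starting minimum, with zero-point and thermal energy included. For this step, that quantity appears as a barrier of 19.4 kcal/mol in enthalpy above the complex of the two partners at ωB97M-V/def2-TZVP//B3LYP-D3(BJ)/def2-SVP in the gas phase. The harmonic treatment then gives a barrier of 22.3 kcal/mol in free energy (harmonic, 1 atm) above the complex of the two partners at ωB97M-V/def2-TZVP//B3LYP-D3(BJ)/def2-SVP in the gas phase. The treatment of the low modes is the next choice, and it gives a barrier of 21.7 kcal/mol in free energy (low modes after Grimme, 1 atm) above the complex of the two partners at ωB97M-V/def2-TZVP//B3LYP-D3(BJ)/def2-SVP in the gas phase. The barrier, counted from the complex of the two partners, falls by 1.1 kcal/mol when free energy (low modes after Grimme, 1 atm) takes the place of electronic energy at B3LYP-D3(BJ)/def2-SVP in the gas phase. The remaining choice is the standard state, and the harmonic treatment then gives a barrier of 22.3 kcal/mol in free energy (harmonic, 1 M) above the complex of the two partners at ωB97M-V/def2-TZVP//B3LYP-D3(BJ)/def2-SVP in the gas phase. With the low modes treated as before, the step has a barrier of 21.7 kcal/mol in free energy (low modes after Grimme, 1 M) above the complex of the two partners at ωB97M-V/def2-TZVP//B3LYP-D3(BJ)/def2-SVP in the gas phase.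

What happens when the geometries stay and the level of theory is exchanged? On the geometries optimised at B3LYP-D3(BJ)/def2-SVP, the saddle point's and those of the minima on both sides, the barrier in electronic energy above the complex of the two partners in the gas phase comes to 19.8 kcal/mol at B3LYP-D3(BJ)/def2-SVP, 24.1 kcal/mol at M06-2X/6-31G(d), 26.2 kcal/mol at ωB97X-D/6-311+G(d,p), 22.6 kcal/mol at ωB97X-D/def2-TZVP and 22.8 kcal/mol at ωB97M-V/def2-TZVP. How far does each of these stand from the level of the geometries? In electronic energy in the gas phase, the change from B3LYP-D3(BJ)/def2-SVP to M06-2X/6-31G(d)//B3LYP-D3(BJ)/def2-SVP raises the barrier, counted from the complex of the two partners, by 4.3 kcal/mol. Likewise, in electronic energy in the gas phase, the change from B3LYP-D3(BJ)/def2-SVP to ωB97X-D/6-311+G(d,p)//B3LYP-D3(BJ)/def2-SVP raises the barrier, counted from the complex of the two partners, by 6.4 kcal/mol. Finally, in electronic energy in the gas phase, the change from B3LYP-D3(BJ)/def2-SVP to ωB97X-D/def2-TZVP//B3LYP-D3(BJ)/def2-SVP raises the barrier, counted from the complex of the two partners, by 2.8 kcal/mol.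

Where does the step lead? Beyond the saddle point lies the product `CC(=O)c1ccc(C/C=C/[S@](C)=O)cc1`. The computed path has a reaction energy in electronic energy between the minima at the two ends of the path at ωB97M-V/def2-TZVP//B3LYP-D3(BJ)/def2-SVP in the gas phase that comes to -23.9 kcal/mol. The same path has a reaction energy in electronic energy between the minima at the two ends of the path at B3LYP-D3(BJ)/def2-SVP in the gas phase that comes to -15.2 kcal/mol.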